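In `CC(=O)[C@@]1(C)C[C@:2]2(C)[N:9]=[N:4][C@H:3]1[N:8]=[N:5]2>>CC(=O)[C@@]1(C)C[C:2](C)=[N:9][N:4]=[CH:3]1.[N:8]#[N:5]`, the bonds that have to be broken are C2-N5 and N8-C3. As drawn, from left to right, this step is a retro-Diels-Alder loss of dinitrogen from the bridged adduct of an azine and an alkene or allene. The reactant is a bicycle whose bridgeheads, C2 and C3, are linked by three bridges of two atoms each: N5 with N8, N9 with N4, and a pair of carbons made up of a methylene group and a quaternary carbon. Each of the two nitrogen bridges carries a nitrogen-nitrogen double bond. C2 bears a methyl group and C3 a hydrogen, while the quaternary carbon, bonded to C3, bears a methyl group and an acetyl group. Two molecules stand on the product side. N5 and N8 leave as dinitrogen, `[N:8]#[N:5]`, and N5-N8 rises to a triple bond. The remaining atoms make up `CC(=O)[C@]1(C)[CH:3]=[N:4][N:9]=[C:2](C)C1`, a six-membered ring that holds C2, N9, N4 and C3 in one unbroken chain. In this ring, C2-N9 rises to a double bond, C3-N4 rises to a double bond, and N4-N9 drops to a single bond, which gives an azine unit between two carbons. No pair of atoms is bonded on the product side that stands unbonded in the reactant: what is new there is the order of bonds already drawn. C2 and C3 are stereocentres in the reactant; in the product each is a double-bond carbon with three neighbours. Energies, geometries and harmonic frequencies alike come from B3LYP-D3(BJ)/def2-SVP, gas phase; both reaction energies are differences between the separate, relaxed molecules of the two sides, product side less reactant side; in this class one molecule becomes two. For this step the calculation gives a reaction energy of -33.7 kcal/mol in electronic energy and of -37.8 kcal/mol with zero-point energy: its correction is -4.1 kcal/mol. Every vibration keeps some energy even at absolute zero, its zero-point energy; one molecule ends as two, so some vibrations have turned into free motion, and the product side holds less zero-point energy. Class aside, over 8,144 computed steps in which one molecule becomes two, none larger than 24 non-hydrogen atoms, the corrections centre on a median of -3.8 kcal/mol, with four in five between -5.0 kcal/mol and -2.4 kcal/mol; without a class to go by, the estimate is the electronic reaction energy less 3.8 kcal/mol, give or take 1.4 kcal/mol. Counting this class alone, 538 steps give a median correction of -4.1 kcal/mol, four in five between -4.4 kcal/mol and -3.8 kcal/mol; this step lies inside that range. The finer rule puts the reaction energy with zero-point energy of a further step of the class at its electronic reaction energy less 4.1 kcal/mol, margin 0.3 kcal/mol, as far as that range reaches from the median; what the margin covers is the correction's spread, not the error of a reaction energy. Here the rule by the count of molecules yields -37.5 kcal/mol and the calculation -37.8 kcal/mol: a gap of 0.3 kcal/mol, inside that rule's margin of 1.4 kcal/mol. With the class's median, -33.7 kcal/mol less 4.1 kcal/mol, the estimate for this step, -37.8 kcal/mol, meets the computed value to the tenth; of the two the class's rule lands nearer.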